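I read the drawing before anything else: `C[CH:7](C)[CH2:8][C@@H:4](C)[O:3]O>>C[CH:4]=[CH2:8].C[CH:7](C)[O:3]O`. C7 carries two methyl groups and one hydrogen. C7 is joined to C8, a methylene carbon with no other substituent. C8 is joined to C4. C4 carries one methyl group and one hydrogen, and it is a stereocentre. O3 sits on C4, and O3 leads on to a second oxygen that ends the hydroperoxy group. That is the reactant: one chain, a branch at one end, a hydroperoxy group at the other.

Now the right side. Two molecules stand there, `[CH2:8]=[CH:4]C` and `C[CH:7](C)[O:3]O`. One holds C4 and C8 in a double bond. The other holds O3 on C7. So I can list the changes. C7-O3 forms. C7-C8 breaks. C4-O3 breaks. C4-C8 rises to a double bond. Those bonds touch four atoms: O3, C4, C8 and C7. The reacting atoms form a ring of four atoms at the transition state. No hydrogen stands on my list. O3 simply trades C4 for C7.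

What should that cost? The forecaster pictured a closed-shell four-center shift with no stabilising cyclic overlap. It reasoned that the climb should compare with stretching a carbon-carbon bond toward dissociation. The forecaster thought the two methyl groups on C7 would support radical or cationic character there, and that O3 would be a fairly mobile group. It judged that this help would be slight. The forecaster reasoned that the step should run uphill, and that the transition state should lie late, near the separating fragments.

What about the sequence? The forecaster reasoned that cleavage at the tertiary carbon C7 would be the cheapest way to set the atoms moving. It expected C7-C8 to stretch ahead of the approach of O3 to C7. O3 should then swing over, and C4-O3 should finish breaking as the new bond to C7 closes. The path should thus run in two stages through one transition state.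

I commit to checking each of these in turn, and I go to the calculation. What follows is electronic energy at B3LYP-D3(BJ)/def2-SVP in the gas phase wherever nothing else is named, with each barrier counted from the minimum at the reactant end of the path. By bond order is meant the Wiberg bond order in the IAO basis.

Three bonds deserve my attention along the way: C7-O3, C7-C8 and C4-O3. I stop at a point on the way up and read all three. At 25% of the stretch of the path in which the bonds change the electronic energy at B3LYP-D3(BJ)/def2-SVP in the gas phase is 77.8 kcal/mol above the minimum at the reactant end of the path, with C7-O3 at 2.13 Å (bond order 0.13), C7-C8 at 2.26 Å (0.71), C4-O3 at 1.49 Å (0.85).

Next I look for the summit. Where does the transition state lie? The transition state lies at 49% of the stretch of the path in which the bonds change. The blind forecast that the transition state would be late does not hold: judged by how far the bond changes have come, the transition state is central.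

How high is that summit? The calculation gives a barrier of 89.7 kcal/mol in electronic energy above the minimum at the reactant end of the path at B3LYP-D3(BJ)/def2-SVP in the gas phase. Beside it stands a barrier of 98.0 kcal/mol in electronic energy above the minimum at the reactant end of the path at ωB97M-V/def2-TZVP//B3LYP-D3(BJ)/def2-SVP in the gas phase. On the height, the blind forecast of 62.0 kcal/mol for the barrier in electronic energy above the minimum at the reactant end of the path at B3LYP-D3(BJ)/def2-SVP in the gas phase came out 27.7 kcal/mol too low.

I move past the summit and read the same three bonds again. At 76% of the stretch of the path in which the bonds change the electronic energy at B3LYP-D3(BJ)/def2-SVP in the gas phase is 76.2 kcal/mol above the minimum at the reactant end of the path, with C7-O3 at 1.63 Å (bond order 0.79), C7-C8 at 2.78 Å (0.08), C4-O3 at 1.81 Å (0.35). At 76% of that stretch the path is not yet at its end: the energy there lies 58.4 kcal/mol above the minimum at the product end of the path. The step carries a 17.8 kcal/mol reaction energy in electronic energy between the minima at the two ends of the path at B3LYP-D3(BJ)/def2-SVP in the gas phase.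

Do the bonds change together or one after the other? Along the path C7-C8 changes before C4-O3. I want the midpoint of each bond as well. C7-C8 is half changed at 40% of the stretch of the path in which the bonds change, C7-O3 is half changed at 52% of that stretch, and C4-O3 is half changed at 68% of that stretch. Now the sequence around C7. The blind forecast that C7-C8 would change before C7-O3 along the path has the numbers leaning in its favour: they put C7-C8 ahead, though not by enough on every measure for a firm call. One question remains, the shape of the path. The forecast that the path would run in two stages does not hold: the path runs in one stage.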